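A: The step as drawn is `COC[C:3](=[CH2:8])[CH2:4][S@@:5](C)=[O:2]>>COC[C:3]([CH2:8][O:2][S:5]C)=[CH2:4]`. C3 carries a methoxymethyl group and is bonded to the two methylene ends, C4 and C8. S5 carries a methyl group and O2.

B: What has to change?

A: C8-O2 forms and C4-S5 breaks. In the same step, C3-C4 rises to a double bond, C8-C3 drops to a single bond and S5-O2 drops to a single bond. At the transition state the reacting atoms form a ring of five atoms.

B: What class is that?

A: As drawn, from left to right, this step is a [2,3]-sigmatropic rearrangement of an allylic sulfoxide or selenoxide (the Mislow-Evans type).

B: What would one expect for the climb, from the structures alone?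

A: The forecaster reasoned that bond breaking and bond making would run together with no charged intermediate. It expected the methoxymethyl group to be mostly a spectator. It reasoned that gas-phase electronic energy would lack entropic and solvation help. It expected the carbon-sulfur bond to stretch substantially ahead of any repayment from the new carbon-oxygen bond.

B: And the far end of the step?

A: The forecaster judged the sulfoxide side to be the sink. It reasoned that the polarized sulfur-oxygen double bond and the carbon-sulfur bond would be worth more than the sulfur-oxygen single bond and the new carbon-oxygen bond. It expected an uphill step.

B: Now the calculation.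

A: Energies are given in electronic energy at ωB97M-V/def2-TZVP//B3LYP-D3(BJ)/def2-SVP in the gas phase and a barrier is counted from the reactant at its lowest located minimum, unless something else is named. The calculation finds a 28.8 kcal/mol barrier above the reactant at its lowest located minimum, in electronic energy at ωB97M-V/def2-TZVP//B3LYP-D3(BJ)/def2-SVP in the gas phase. The blind forecast of 21.0 kcal/mol for the barrier in electronic energy above the reactant at its lowest located minimum at ωB97M-V/def2-TZVP//B3LYP-D3(BJ)/def2-SVP in the gas phase lies 7.8 kcal/mol under the calculated value.

B: Where else can the count start?

A: At the minimum that the path itself reaches on the reactant side. That count gives a 28.4 kcal/mol barrier above the minimum at the reactant end of the path, in electronic energy at ωB97M-V/def2-TZVP//B3LYP-D3(BJ)/def2-SVP in the gas phase.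

B: And the choice of functional and basis set?

A: Level after level on the same structures (the saddle point and the minima on both sides, from B3LYP-D3(BJ)/def2-SVP), the barrier in electronic energy above the reactant at its lowest located minimum in the gas phase reads 16.5 kcal/mol at B3LYP-D3(BJ)/def2-SVP, 18.5 kcal/mol at B3LYP/6-31G(d), 23.3 kcal/mol at M06-2X/6-311+G(d,p) and 28.8 kcal/mol at ωB97M-V/def2-TZVP. Taking the shifts in turn, in electronic energy in the gas phase, the change from B3LYP-D3(BJ)/def2-SVP to B3LYP/6-31G(d)//B3LYP-D3(BJ)/def2-SVP raises the barrier, counted from the reactant at its lowest located minimum, by 2.0 kcal/mol. Next, in electronic energy in the gas phase, the change from B3LYP-D3(BJ)/def2-SVP to M06-2X/6-311+G(d,p)//B3LYP-D3(BJ)/def2-SVP raises the barrier, counted from the reactant at its lowest located minimum, by 6.8 kcal/mol.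

B: Where does the step lead?

A: The step has a reaction energy that comes to 2.8 kcal/mol between the minima at the two ends of the path, in electronic energy at ωB97M-V/def2-TZVP//B3LYP-D3(BJ)/def2-SVP in the gas phase. The same path also carries a reaction energy that comes to -8.7 kcal/mol between the minima at the two ends of the path, in electronic energy at B3LYP-D3(BJ)/def2-SVP in the gas phase. Another count gives a reaction energy that comes to 1.6 kcal/mol between the reactant and the product, each at its lowest located minimum, in electronic energy at ωB97M-V/def2-TZVP//B3LYP-D3(BJ)/def2-SVP in the gas phase. The blind forecast of 6.0 kcal/mol for the reaction energy in electronic energy between the reactant and the product, each at its lowest located minimum at ωB97M-V/def2-TZVP//B3LYP-D3(BJ)/def2-SVP in the gas phase lies 4.4 kcal/mol over the calculated value.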